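`C[N:4]([C:5](c1ccncc1)=[O:6])[SiH:7](C)C>>C/[N:4]=[C:5](\c1ccncc1)[O:6][SiH:7](C)C`

`CC[C:5](=[O:6])[N:4](C)[SiH:7](C)C>>CC/[C:5]([O:6][SiH:7](C)C)=[N:4]\C`

As drawn, from left to right, either reaction is a 1,3-shift of a silyl group from nitrogen to oxygen.

Same in both, the 4-pyridyl member and the ethyl member: an amide core in which N4 bears a methyl group and a dimethylsilyl group, with Si7 holding two methyl groups and one hydrogen, and C5 double-bonded to O6. In both, Si7-O6 forms and Si7-N4 breaks. N4-C5 rises to a double bond, and C5-O6 drops to a single bond.

The one change sits on C5: the 4-pyridyl member has a 4-pyridyl group there, the ethyl member an ethyl group. C5 is the carbon between N4 and O6, which puts the varied group next to both atoms that swap the silyl group. C5 itself forms no bond to Si7 and breaks none. The 4-pyridyl group is a six-membered ring with one ring nitrogen, joined through the carbon opposite that nitrogen. The ethyl group is a two-carbon chain joined through its methylene end. Each product is a silyl imidate: the dimethylsilyl group on O6, the methyl group still on N4, the varied group still on C5.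

The two barriers have the same kind of zero: the reactant at its lowest located minimum; no structure is optimised anew for either level: the geometries are those of B3LYP-D3(BJ)/def2-SVP; the barriers are given in electronic energy, in the gas phase; no lower barrier is named where the two lie within 1.0 kcal/mol.

At B3LYP-D3(BJ)/def2-SVP the barrier is 14.9 kcal/mol for the 4-pyridyl member and 17.5 kcal/mol for the ethyl member, a gap of 2.6 kcal/mol with the 4-pyridyl member as the lower.

At B3LYP-D3(BJ)/def2-TZVP the calculation gives 14.8 kcal/mol for the 4-pyridyl member and 16.8 kcal/mol for the ethyl member; the gap is 2.0 kcal/mol, and the lower barrier is the 4-pyridyl member's.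

Between B3LYP-D3(BJ)/def2-SVP and B3LYP-D3(BJ)/def2-TZVP the two barriers move by -0.1 kcal/mol (the 4-pyridyl member) and -0.7 kcal/mol (the ethyl member): the gap (the ethyl member's barrier less the 4-pyridyl member's) goes from +2.6 kcal/mol to +2.0 kcal/mol and so moves by 0.6 kcal/mol.

Taking the counted pairs of the class together, 244 pairs of 171 reactions, barriers move by 0.5 kcal/mol in the median, gaps by 0.2 kcal/mol, each taken without its sign; in eight of ten pairs the gap moves by 0.4 kcal/mol at most; among the 162 pairs with a called gap at B3LYP-D3(BJ)/def2-SVP the order is the same at B3LYP-D3(BJ)/def2-TZVP for 150, the other way round for none and too close to call for 12; the count takes in this pair too.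

With a further pair of the class in view, what the gap is at B3LYP-D3(BJ)/def2-SVP serves as the estimate at B3LYP-D3(BJ)/def2-TZVP, and eight of ten stay within 0.4 kcal/mol of that; a barrier by itself moves by 0.5 kcal/mol in the median, at least twice as far as a gap (0.2 kcal/mol); how true either level is lies outside these numbers.

Here the gap moves by 0.6 kcal/mol, which is beyond the allowance of 0.4 kcal/mol; the order of the two holds, with the 4-pyridyl member the lower at B3LYP-D3(BJ)/def2-SVP as at B3LYP-D3(BJ)/def2-TZVP.

How often such an estimate holds was counted on some computed cases of the class; for further cases it may hold less often.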